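In `Cc1cc[c:2]([O:7]/[CH:5]=[N:4]/C)nc1>>Cc1cc[c:2]([N:4](C)[CH:5]=[O:7])nc1`, C2-N4 forms. In the same step, C2-O7 breaks. The step drawn here, read from left to right, is a Chapman rearrangement. The reactant, `C/[N:4]=[CH:5]/[O:7][c:2]1ccc(C)cn1`, is an aryl imidate built on a pyridine ring. That six-membered ring holds one nitrogen atom and five carbon atoms. C2 is a ring carbon directly bonded to the ring nitrogen, and a methyl group stands on the ring carbon opposite C2. The three remaining ring carbons each carry hydrogen. C2 bears O7 as its one substituent, and O7 is a bridge: it is singly bonded to C2 on one side and to C5 on the other. C5 carries one hydrogen and a double bond to N4; N4 carries a methyl group as its one further substituent. The reacting atoms therefore form a chain running C2, O7, C5, N4, and the two ends of that chain, C2 and N4, are the atoms that become bonded. Two further bonds change within the chain: O7-C5 rises to a double bond and C5-N4 drops to a single bond. The ring nitrogen and the ring methyl group keep their drawn bonds, and no atom is gained or lost, so reactant and product are isomers. The product, `Cc1cc[c:2]([N:4](C)[CH:5]=[O:7])nc1`, is a formamide: N4 now bears the pyridine ring through C2, its methyl group and C5, and C5 bears O7 as a carbonyl oxygen beside its hydrogen. Gas phase, electronic energies, barriers from the reactant at its lowest located minimum; the geometries come from B3LYP-D3(BJ)/def2-SVP. At B3LYP-D3(BJ)/def2-SVP this step's barrier is 40.7 kcal/mol, at ωB97M-V/def2-TZVP 40.7 kcal/mol: a move by 0.0 kcal/mol. The class's own record, 102 steps computed alike: a median move of +0.3 kcal/mol, eight of ten from -0.8 kcal/mol to +1.2 kcal/mol: this step lies inside that span. Between B3LYP-D3(BJ)/def2-SVP and ωB97M-V/def2-TZVP the class's median move is small, +0.3 kcal/mol: on a next step of this class computed alike it is the allowance that counts: 1.1 kcal/mol around the barrier at B3LYP-D3(BJ)/def2-SVP with the median added, as in eight of ten or more of these steps. Tried on this step: 41.0 kcal/mol expected, 40.7 kcal/mol found at ωB97M-V/def2-TZVP: off by 0.3 kcal/mol, inside the allowance.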